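`C[C:4](O)([C:7]#N)[C:9](O)=[O:8]`

On C4 sit four different groups: a methyl group, a hydroxyl group, the cyano group through its carbon C7, and the carboxylic acid group through its carbon C9. C4 carries no hydrogen. Next door, C9 has a double bond to O8 and a single bond to a second hydroxyl group. The step as drawn is `C[C:4](O)([C:7]#N)[C:9](O)=[O:8]>>C/[C:4](O)=[C:9](/O)[O:8][C:7]#N`. What is called its class here: steps of two public data sets, computed anew, whose bonds form, break and change in order between the same elements and in the same pattern as this one's.

Reading the drawing, I see one molecule going to one molecule. Both sides have the same atoms, four carbons, three oxygens and one nitrogen, so this is an isomerisation with nothing added and nothing lost. The cyano group changes its point of attachment, from a carbon to an oxygen. C4-C7 breaks and the new bond C7-O8 forms, on the oxygen that is the carbonyl oxygen of the acid. O8 bears no hydrogen on either side, and neither hydroxyl group gives up its hydrogen. The carbon-nitrogen triple bond at C7 is drawn in both structures and is absent from the list of changes. C9-O8 drops to a single bond and C4-C9 rises to a double bond. At the saddle point the reacting atoms C4, C7, O8 and C9 form a ring of four atoms. What is new in the product is an open chain with a carbon-carbon double bond: C4 now bears the methyl group and its hydroxyl group, C9 bears its hydroxyl group and O8, and O8 bears the cyano group.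

On geometries from B3LYP-D3(BJ)/def2-SVP throughout: electronic energies in the gas phase, with barriers from the minimum at the reactant end of the path. At M06-2X/def2-TZVP this step's barrier is 90.9 kcal/mol, at ωB97M-V/def2-TZVP 90.8 kcal/mol: a move by -0.1 kcal/mol. That move has a median of -0.4 kcal/mol in its class (241 steps computed alike) and runs from -1.3 kcal/mol to +0.7 kcal/mol in eight of ten: this step lies inside that span. Between M06-2X/def2-TZVP and ωB97M-V/def2-TZVP the class's median move is small, -0.4 kcal/mol: on a next step of this class computed alike it is the allowance that counts: 1.1 kcal/mol around the barrier at M06-2X/def2-TZVP with the median added, as in eight of ten or more of these steps. For this step too the sum came within the allowance: 90.5 kcal/mol, 0.3 kcal/mol from its barrier at ωB97M-V/def2-TZVP; taken as it is, the barrier at M06-2X/def2-TZVP misses that at ωB97M-V/def2-TZVP by 0.1 kcal/mol; this step is one of the 241 steps counted.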